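Which bonds have to be made and broken in `C[S@@+:4]([CH2:8][CH:9]=[CH2:5])[CH-:1]C#N>>C[S:4][C@H:1](C#N)[CH2:5][CH:9]=[CH2:8]`?

C5-C1 forms, and C8-S4 breaks. As drawn, from left to right, this step is a [2,3]-sigmatropic rearrangement of an allylic sulfonium or ammonium ylide. On the left stands a sulfonium ylide. S4 carries the formal positive charge and three carbon substituents: a methyl group, the allyl chain through C8, and C1. C1 carries the formal negative charge, one hydrogen and the cyano group. The allyl chain runs from C8 over C9 to C5, with its double bond between C9 and C5, and C5 is a methylene end. On the right stands a neutral thioether, in which S4 is bonded to the methyl group and to C1. C1 bears four different groups: hydrogen, the cyano group, S4 and C5. C5-C9 drops to a single bond, and C9-C8 rises to a double bond. C8 is the methylene end of the product's alkene. S4 is drawn as a stereocentre on the left, and C1 is drawn as one on the right.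

A reaction energy is the difference between the reactant and the product, each at its lowest located minimum; all energies are electronic energies in the gas phase; one set of geometries, optimised at B3LYP-D3(BJ)/def2-SVP, serves both levels. This step's reaction energy is -39.1 kcal/mol at B3LYP-D3(BJ)/def2-SVP and -33.6 kcal/mol at B3LYP-D3(BJ)/def2-TZVP: a shift of +5.5 kcal/mol. In this class, with 43 steps counted, the same change of level shifts the reaction energy by +5.6 kcal/mol in the median, by +1.6 kcal/mol to +6.2 kcal/mol in eight of ten; among those counted, this step lies inside that span. For a further step in this class, add 5.6 kcal/mol to the value at B3LYP-D3(BJ)/def2-SVP, and the result estimates that step's reaction energy at B3LYP-D3(BJ)/def2-TZVP, allowing 4.0 kcal/mol (how far that span reaches from its median); such a margin covers the move from one level to the other and says nothing of the error left at the second. On this step: -39.1 kcal/mol plus 5.6 kcal/mol gives -33.5 kcal/mol; at B3LYP-D3(BJ)/def2-TZVP the calculation gives -33.6 kcal/mol; the two values lie 0.1 kcal/mol apart, inside the margin.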